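Start with what sits on the reacting atoms as drawn: you see a methylamino group on one carbon and a methoxy group on the carbon next to it, in `C[O:5][CH2:4][C@@H:2](C)[NH:7]C>>C[O:5][C@@H:2](C)[CH2:4][NH:7]C`.

A carbon-nitrogen bond forms, a carbon-oxygen bond forms, a carbon-nitrogen bond breaks and a carbon-oxygen bond breaks: this step and the other members of its class, steps that start from one molecule, taken from two public data sets and computed anew, share this pattern of bonds. For the class it counts which bonds change and which of them share an atom, nothing else in the molecule; no member has more than 9 non-hydrogen atoms.

What is the reactant? It is an open chain, an ether and a secondary amine in one molecule, with no ring, no double bond and no formal charge. C2 is a methine carbon: it bears one hydrogen and a methyl group, and N7 is bonded to it. C4 is a methylene carbon, bonded to C2 and to O5. And what do the two heteroatoms carry? N7 carries one hydrogen and a methyl group, and O5 carries a methyl group.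

Which bonds change? Four of them, among four labelled atoms. C2-N7 breaks and C4-O5 breaks, while C4-N7 forms and C2-O5 forms. At the saddle point, the reacting atoms C2, N7, C4 and O5 form a ring of four atoms.

And what is new in the product, `C[NH:7][CH2:4][C@H:2](C)[O:5]C`? It is an isomer of the reactant in which C2 bears the methoxy group and C4 bears the methylamino group.

Both barriers count from the minimum at the reactant end of the path, at B3LYP-D3(BJ)/def2-SVP, with geometries and harmonic frequencies of that level, as an ideal gas at 298.15 K and 1 atm; in this class one molecule passes through the saddle point. The Gibbs free energy of activation is the electronic barrier plus the changes in zero-point energy and thermal enthalpy, plus the entropy term, which is minus the temperature times the change in entropy. This step's barrier goes from 80.9 kcal/mol in electronic energy to 77.3 kcal/mol in free energy: by -3.6 kcal/mol. -4.1 kcal/mol is the median correction over 104 of the class's steps, and -5.5 kcal/mol to -2.4 kcal/mol holds four in five of them; the step told here lies inside that range. To estimate a further step of this class, take 4.1 kcal/mol off its electronic barrier and expect to be within 1.7 kcal/mol, as for at least four in five counted steps. Tried on this step: 80.9 kcal/mol with 4.1 kcal/mol taken off comes to 76.8 kcal/mol; the calculation gives 77.3 kcal/mol: 0.5 kcal/mol off, inside the margin.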